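How large is the barrier, and how long is the forming bond at the transition state, for the step `C(#CCN(c1c(cccc1Cl)Cl)c1[cH:1][cH:6]c2c(c1)c(n(C)cn2)=O)c1cccnc1.[CH3:5]>>Clc1c(c(ccc1)Cl)N(CC#Cc1cnccc1)[C]1C=c2c(=[CH:6][C@H:1]1[CH3:5])ncn(C)c2=O`?

C1 carries one hydrogen and has two ring neighbours: C6, which also carries one hydrogen, and the ring carbon that bears the tertiary amine nitrogen. That nitrogen carries a dichlorophenyl ring and a propynyl arm with a pyridine ring on it. C6 is bonded to a ring-fusion carbon of the pyrimidinone ring. The attacking carbon is C5, the carbon of the methyl radical. C1-C5 forms, and C6-C1 becomes single. The drawing shows an addition of a small carbon radical to a carbon of a six-membered aromatic ring.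

The forecaster reasoned from methyl addition to plain benzene as a reference. The forecaster reasoned that the unpaired electron would land on the nitrogen-bearing carbon; it argued that the nitrogen lone pair could stabilize it there. The forecaster thought the pyrimidinone ring would extend the delocalization. The forecaster judged that a twisted nitrogen would limit this help. The forecaster assumed that the groups on nitrogen would cost the small methyl radical only a small penalty. The forecaster concluded that the barrier should lie below the benzene value. It expected an early transition state with a long forming C1-C5 bond.

How long is the forming bond at the transition state? The computation gives C1-C5 at 2.21 Å at the saddle point. The guess of 2.29 Å for C1-C5 turned out 0.08 Å too long. The ring bond beside it shows C6-C1 of length 1.38 Å at the path's start, C6-C1 at 1.40 Å at the saddle and C6-C1 at 1.50 Å at the product end of the path. The new bond stands with C1-C5 at 1.55 Å at the path's end.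

How high does the barrier lie? The scale is gas-phase electronic energy, from the separate molecules. OrbMol v2 (a neural network potential) gave energies and geometries. This addition has a 6.2 kcal/mol barrier. The blind forecast of 7.5 kcal/mol for the barrier came out 1.3 kcal/mol too high. The step comes with a reaction energy of -19.3 kcal/mol, between the separated, relaxed molecules of both sides. The path was traced from one starting conformer. The potential was built to copy ωB97M-V in def2-TZVPD. To match DFT on steps of this kind, the energy of the separated reactants was raised by four tenths of a kcal/mol.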